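I start with what is drawn. One reactant is `CCOC(=O)[C:1]#[N+:6][O-:2]`. C1 carries the ethyl ester group and is triply bonded to N6. N6 has a formal positive charge, and O2 on it a formal negative one. The other reactant is `CS[CH:7]=[CH2:5]`. C7 bears the methylthio group. C5 is the plain methylene end.

Now the product, `CCOC(=O)[C:1]1=[N:6][O:2][C@H:7](SC)[CH2:5]1`. I trace the atoms round: C1, N6, O2, C7, C5, and back to C1. That is a five-membered ring as drawn. So two bonds form. C1-C5 is a new bond. O2-C7 is a new bond. C1-N6 drops to a double bond. C5-C7 drops to a single bond. The sulfur group ends up on the carbon next to the ring oxygen, and the ester stays on C1.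

At the saddle point the reacting atoms form a ring of five atoms. Its geometry, and the minima on both sides, were optimised at B3LYP-D3(BJ)/def2-SVP. Every other level is a single point on those structures.

How high is the barrier? I need a convention: barriers are counted from the separated molecules; unless something else is named they are given in electronic energy, in the gas phase, at B3LYP-D3(BJ)/def2-SVP. For the geometry's own level I get a barrier of 2.6 kcal/mol in electronic energy above the separated molecules at B3LYP-D3(BJ)/def2-SVP in the gas phase. The step comes with a reaction energy of -47.4 kcal/mol in electronic energy between the separate, relaxed molecules of the two sides at B3LYP-D3(BJ)/def2-SVP in the gas phase.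

What does the number look like with the dispersion term left out? The calculation finds a barrier of 9.0 kcal/mol in electronic energy above the separated molecules at B3LYP/def2-SVP//B3LYP-D3(BJ)/def2-SVP in the gas phase. Said as a shift, at B3LYP-D3(BJ)/def2-SVP, in electronic energy, the D3(BJ) dispersion term lowers the barrier, counted from the separated molecules, by 6.4 kcal/mol.

Next I keep this functional with its dispersion term and change the basis set. That single point has a barrier of 5.4 kcal/mol in electronic energy above the separated molecules at B3LYP-D3(BJ)/def2-TZVP//B3LYP-D3(BJ)/def2-SVP in the gas phase. Here, in electronic energy in the gas phase, the change from B3LYP-D3(BJ)/def2-SVP to B3LYP-D3(BJ)/def2-TZVP//B3LYP-D3(BJ)/def2-SVP raises the barrier, counted from the separated molecules, by 2.8 kcal/mol. The reaction energy goes beside it: a reaction energy of -43.2 kcal/mol in electronic energy between the separate, relaxed molecules of the two sides at B3LYP-D3(BJ)/def2-TZVP//B3LYP-D3(BJ)/def2-SVP in the gas phase.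

One level remains, different in functional and in basis set. What does it make of the same saddle point? I note a barrier of 8.3 kcal/mol in electronic energy above the separated molecules at ωB97X-D/6-311+G(d,p)//B3LYP-D3(BJ)/def2-SVP in the gas phase, along with a reaction energy of -51.8 kcal/mol in electronic energy between the separate, relaxed molecules of the two sides at ωB97X-D/6-311+G(d,p)//B3LYP-D3(BJ)/def2-SVP in the gas phase. Against the geometry's own level, in electronic energy in the gas phase, the change from B3LYP-D3(BJ)/def2-SVP to ωB97X-D/6-311+G(d,p)//B3LYP-D3(BJ)/def2-SVP raises the barrier, counted from the separated molecules, by 5.7 kcal/mol.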